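`Br[C:9]([CH:3]=[CH2:1])=[CH2:5].C1CC1[CH:7]=[O:6]>>Br[C:9]1=[CH:3][CH2:1][O:6][C@@H:7](C2CC2)[CH2:5]1`

`Br[C:9]([CH:3]=[CH2:1])=[CH2:5].COC(=O)[CH:7]=[O:6]>>COC(=O)[C@H:7]1[CH2:5][C:9](Br)=[CH:3][CH2:1][O:6]1`

The two reactions drawn here belong to one class: read from left to right, each is a hetero-Diels-Alder reaction of a diene with a heterodienophile.

Same in both reactions: the diene, a four-carbon chain C5, C9, C3, C1 with double bonds C5-C9 and C3-C1 and a bromine on C9, and a partner that carries an aldehyde group, C7 doubly bonded to O6 with one hydrogen on C7. Two bonds form, C5-C7 and C1-O6, and no bond breaks outright. C7-O6 drops to a single bond, C5-C9 drops to a single bond, C3-C1 drops to a single bond, and C9-C3 rises to a double bond. In the cyclopropyl member the aldehyde is cyclopropanecarbaldehyde, with a three-membered carbon ring bonded to C7. In the methoxycarbonyl member it is methyl glyoxylate, with a methyl ester group bonded to C7. That group on C7 is the one change, and C7 is itself a reacting atom: it gains the new bond to C5. Each product is a six-membered ring of O6, C1, C3, C9, C5 and C7, with bromine still on C9 and the ring double bond at C9-C3. C7 is a drawn stereocentre, holding the cyclopropyl ring in the cyclopropyl member's product and the ester group in the methoxycarbonyl member's product.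

The zero of both barriers is the separated molecules; each structure is the one optimised at B3LYP-D3(BJ)/def2-SVP, whatever the level of its energy; the barriers are told in electronic energy, in the gas phase; gaps of 1.0 kcal/mol or less are left uncalled.

At M06-2X/def2-TZVP one finds a barrier of 27.3 kcal/mol for the cyclopropyl member and of 16.9 kcal/mol for the methoxycarbonyl member; the methoxycarbonyl member's is the lower by 10.4 kcal/mol.

At ωB97M-V/def2-TZVP, the cyclopropyl member has a barrier of 27.2 kcal/mol and the methoxycarbonyl member one of 17.2 kcal/mol; between the two lies a gap of 10.0 kcal/mol, the methoxycarbonyl member being the lower.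

The cyclopropyl member's barrier moves by -0.1 kcal/mol from M06-2X/def2-TZVP to ωB97M-V/def2-TZVP, the methoxycarbonyl member's by +0.3 kcal/mol; the gap between the two, counted as the methoxycarbonyl member's barrier less the cyclopropyl member's, changes from -10.4 kcal/mol to -10.0 kcal/mol, by 0.4 kcal/mol.

For the 527 pairs counted in this class, which 530 reactions make up, the same change of level moves a barrier by 0.5 kcal/mol in the median and a pair's gap by 0.2 kcal/mol, sizes without sign; eight of ten gaps move by 0.4 kcal/mol or less; of the 379 pairs whose gap is called at M06-2X/def2-TZVP, the order is kept at ωB97M-V/def2-TZVP by 361, turned round by none and too close to call for 18; this pair is among those counted.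

When a further pair of the class is taken up, the estimate of the gap at ωB97M-V/def2-TZVP is the gap at M06-2X/def2-TZVP, to within 0.4 kcal/mol in eight cases of ten; a barrier by itself moves by 0.5 kcal/mol in the median, at least twice as far as a gap (0.2 kcal/mol); how true either level is lies outside these numbers.

Here the gap moves by 0.4 kcal/mol and so lies within the 0.4 kcal/mol that eight of ten keep; and the order stands: the lower barrier is the methoxycarbonyl member's at M06-2X/def2-TZVP and at ωB97M-V/def2-TZVP.

How often such an estimate holds was counted on some computed cases of the class; for further cases it may hold less often.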